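What happens to the atoms of this amide and this amidine when they react, and what margin do I keep on the barrier of a further step of the same kind? Let us read the reaction as drawn, with the groups on its reacting atoms in view: `C[C:1](=O)[NH2:4].C/[N:3]=[CH:5]\N>>C[N:3]([C@@H:5](N)[C:1](C)=O)[NH2:4]`. A carbon-carbon bond forms, a nitrogen-nitrogen bond forms, a carbon-nitrogen bond breaks and a carbon-nitrogen double bond becomes a single bond: this step and the other members of its class, steps that start from two molecules, taken from a public data set and computed anew, share this pattern of bonds. The sorting looks at the changing bonds and at which of them share an atom, at nothing beyond in the molecules; the members hold up to 10 non-hydrogen atoms.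

One molecule is an amide: C1 is its carbonyl carbon, bearing a methyl group and a doubly bonded oxygen, and N4 is its amino nitrogen, with two hydrogens. The other is an amidine: N3 bears a methyl group and is doubly bonded to C5, and C5 bears one hydrogen and an amino group. Now name the changes by their atoms. C5-C1 forms and N3-N4 forms. C1-N4 breaks, and C5-N3 drops to a single bond. At the saddle point C1, N4, N3 and C5 form a ring of four atoms. In the product, C1 is a ketone carbon bonded to C5, which also bears a hydrogen, an amino group and N3, and N3 bears N4 as an amino group beside its methyl group.

In this class two molecules meet at the saddle point; level, geometries and harmonic frequencies: B3LYP-D3(BJ)/def2-SVP, gas phase; both barriers count from the separated molecules. To the electronic barrier is added the change in zero-point energy, the energy that a molecule's vibrations keep even at absolute zero. For this step the calculation gives 78.5 kcal/mol in electronic energy and 79.9 kcal/mol with zero-point energy: its correction is +1.4 kcal/mol. 44 steps counted for the class: a median correction of +0.7 kcal/mol, four in five between 0.0 kcal/mol and +1.3 kcal/mol; this step's correction lies over that range. Adding 0.7 kcal/mol to the electronic barrier of each of these steps gave the one with zero-point energy to within 0.7 kcal/mol in at least four cases in five: the margin to keep. The rule's answer for this step is 79.2 kcal/mol, the calculated barrier 79.9 kcal/mol; they part by 0.7 kcal/mol: inside the margin; the margin is the greater distance from the median to an end of the range, so a step past the end nearer the median may still fall inside it.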